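In `[BH3-:5][NH3+:1].FC(F)(F)c1ccc(C[CH:3]=[O:6])cc1>>[BH2:5][NH2:1].FC(F)(F)c1ccc(C[CH2:3][OH:6])cc1`, the carbonyl carbon C3 has one hydrogen and a methylene group on it, and that methylene group joins C3 to a benzene ring with a trifluoromethyl group at the para position. The step drawn here, read from left to right, is a transfer of two hydrogens from an amine borane to a carbonyl group. The two molecules on the left are `[BH3-:5][NH3+:1]`, whose boron B5 and nitrogen N1 are joined by a single bond, and the aldehyde `[O:6]=[CH:3]Cc1ccc(C(F)(F)F)cc1`. B5 bears three hydrogens and a formal negative charge; N1 bears three hydrogens and a formal positive charge. Of these hydrogens, H5 is the one on B5 that reacts, and H1 is the one on N1 that reacts. O6 is doubly bonded to C3 and carries no other atom. H5 passes from B5 to C3: B5-H5 breaks and H5-C3 forms. H1 passes from N1 to O6: H1-N1 breaks and H1-O6 forms. In the same step C3-O6 drops to a single bond. Two products are drawn. One is `[BH2:5][NH2:1]`, in which B5 and N1 each bear two hydrogens and neither carries a formal charge. The other is the alcohol `[OH:6][CH2:3]Cc1ccc(C(F)(F)F)cc1`, in which C3 bears two hydrogens and the methylene group, and O6 bears the former H1 as part of a hydroxyl group. Barriers are told in electronic energy, at B3LYP-D3(BJ)/def2-SVP; barriers are heights above the separated molecules; no structure was relaxed in a solvent model: each such model acts on the gas-phase geometries as they are. For this step the calculation gives a barrier of 5.7 kcal/mol in a conductor-like polarizable continuum model of acetonitrile and of 6.9 kcal/mol in the SMD (solvation model based on density) continuum model of acetonitrile, and the shift is +1.2 kcal/mol. Taking the 292 counted steps of the class together, the shifts centre on a median of +1.4 kcal/mol, with eight of ten inside +1.1 kcal/mol to +1.6 kcal/mol; this step is one of the counted; it lies within that span. Should a further step of the class come up, its barrier in the conductor-like model of acetonitrile plus 1.4 kcal/mol stands for the one in the SMD model of acetonitrile; the margin on that is 0.3 kcal/mol (so far does the span reach from its median); what the margin covers is the shift's spread among the counted steps, not a model's error. This step's barrier by the rule is 5.7 kcal/mol plus 1.4 kcal/mol, which is 7.1 kcal/mol; the calculation in the SMD model of acetonitrile gives 6.9 kcal/mol, a distance of 0.2 kcal/mol, inside the margin; with nothing added the gap would be 1.2 kcal/mol.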